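`CC(C)C[C:2]([CH2:4][B:1](C)C)=[O:9]`

Let us stand at the board and read the left-hand structure. B1 carries two methyl groups and is bonded to C4, a methylene carbon; C4 is bonded in turn to C2, the carbonyl carbon, which bears O9 and an isobutyl group. Here is the whole step as we draw it: `CC(C)C[C:2]([CH2:4][B:1](C)C)=[O:9]>>CC(C)C[C:2](=[CH2:4])[O:9][B:1](C)C`. On the right-hand side B1 keeps its two methyl groups and sits on O9, C4 is a methylene end doubly bonded to C2, and the isobutyl group stays where it was. As drawn, from left to right, this step is a 1,3-shift of boron from carbon to oxygen in an alpha-boryl ketone. So B1-O9 forms and B1-C4 breaks, C4-C2 rises to a double bond, and C2-O9 drops to a single bond.

What would one expect from these structures alone? The forecaster reasoned that the lone pair on O9 would lean toward an empty orbital on B1. The forecaster argued that C4 could let go of boron only once the carbonyl pi system began to accept the electrons. The forecaster expected B1-O9 to change before B1-C4. The forecaster reasoned that a strongly downhill step should reach an early transition state, with boron still largely bound to C4. The forecaster expected one smooth stage through a single transition state. The forecaster guessed a figure for the barrier as well.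

Now we walk the path from the reactant end, and for that walk barriers are counted from the minimum at the reactant end of the path; unless something else is named they are given in electronic energy, in the gas phase, at B3LYP-D3(BJ)/def2-SVP. For the bonds, the bond orders are of Wiberg's kind, in the IAO basis.

We put a finger on B1 with its neighbours O9 and C4: 2% into the stretch of the path in which the bonds change, the electronic energy at B3LYP-D3(BJ)/def2-SVP in the gas phase stands at 2.3 kcal/mol above the minimum at the reactant end of the path; B1-O9 is 2.31 Å long (bond order 0.14), B1-C4 is 1.61 Å long (0.92).

Where does the transition state lie? The transition state lies at 42% of the stretch of the path in which the bonds change. The blind forecast that the transition state would be early does not hold: the two forming and breaking bonds have made 51% of their change in bond order at the transition state, on average: by that measure (under 40% early, over 60% late) it is central; where it lies on the way, in per cent of the stretch, is another measure.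

How high is that saddle point? The calculation gives a barrier of 7.2 kcal/mol in electronic energy above the minimum at the reactant end of the path at ωB97M-V/def2-TZVP//B3LYP-D3(BJ)/def2-SVP in the gas phase. The path itself has a barrier of 8.6 kcal/mol in electronic energy above the minimum at the reactant end of the path at B3LYP-D3(BJ)/def2-SVP in the gas phase. The blind forecast of 14.0 kcal/mol for the barrier in electronic energy above the minimum at the reactant end of the path at B3LYP-D3(BJ)/def2-SVP in the gas phase was 5.4 kcal/mol too high.

Do the bonds change together or one after the other? The blind forecast that B1-O9 would change before B1-C4 along the path has the numbers leaning in its favour: they put B1-O9 ahead, though not by enough on every measure for a firm call. B1-O9 reaches half of its change at 37% of the stretch of the path in which the bonds change, and B1-C4 reaches half of its change at 44% of that stretch. On the shape of the path, the blind forecast that the path would run in one stage holds: along the path the bonds change in one stage.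

We return to B1, O9 and C4 once more: 99% into the stretch of the path in which the bonds change, the electronic energy at B3LYP-D3(BJ)/def2-SVP in the gas phase stands at 10.9 kcal/mol below the minimum at the reactant end of the path; B1-O9 is 1.39 Å long (bond order 1.10), B1-C4 is 2.86 Å long (0.03). The point at 99% of that stretch is not the path's end: its energy stands 7.3 kcal/mol above the minimum at the product end of the path. The step as drawn carries a -18.2 kcal/mol reaction energy in electronic energy between the minima at the two ends of the path at B3LYP-D3(BJ)/def2-SVP in the gas phase.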